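`CC(C)[C:8]([CH:5]=[CH2:2])=[O:7].C1[CH:6]=[CH:3]1`

The bonds to be made are C2-C6 and O7-C3, in the reaction as drawn: `CC(C)[C:8]([CH:5]=[CH2:2])=[O:7].C1[CH:6]=[CH:3]1>>CC(C)[C:8]1=[CH:5][CH2:2][C@H:6]2C[C@H:3]2[O:7]1`. As drawn, from left to right, this step is a hetero-Diels-Alder reaction of a heterodiene with an alkene.

The heterodiene is the ketone `[CH2:2]=[CH:5][C:8](=[O:7])C(C)C`. Its chain of four atoms runs from the methylene end C2 through C5 and the carbonyl carbon C8 to the oxygen O7, with a double bond between C2 and C5 and another between C8 and O7. C8 carries an isopropyl group, and C5 carries one hydrogen. The alkene is cyclopropene, `[CH:3]1=[CH:6]C1`: its double bond between C6 and C3 lies in a three-membered ring closed by one methylene group, and C6 and C3 each carry one hydrogen. In the same step C2-C5 drops to a single bond, C8-O7 drops to a single bond, C6-C3 drops to a single bond, and C5-C8 rises to a double bond. At the saddle point the reacting atoms form a ring of six atoms, and its shape is endo. The product, `CC(C)[C:8]1=[CH:5][CH2:2][C@H:6]2C[C@H:3]2[O:7]1`, contains a new six-membered ring that shares C6-C3 with the three-membered ring; C6 now bears C2, and C3 bears O7.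

In this class two molecules meet at the saddle point; its barriers here are measured from the separated molecules, at B3LYP-D3(BJ)/def2-SVP, gas phase, on that level's own geometries and harmonic frequencies. Vibrations keep half a quantum each even at absolute zero: the zero-point energy; its change on the way to the saddle point goes into the barrier. In electronic energy the barrier is 5.3 kcal/mol, with zero-point energy 7.0 kcal/mol: this step's correction comes to +1.7 kcal/mol. In the 153 steps counted for this class the median correction is +1.7 kcal/mol, four in five from +1.4 kcal/mol to +2.0 kcal/mol; this step's correction lies inside that range. On a further step of the class add 1.7 kcal/mol to the electronic barrier and keep a margin of 0.3 kcal/mol: that held in at least four of five counted steps. Here: 7.0 kcal/mol by the sum, 7.0 kcal/mol by the calculation: 0.0 kcal/mol apart, inside the margin.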